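`CC/[C:5](N)=[NH+:4]/[CH-:2]O.C[CH3:8]`

Let us put the bonds on the board. Two bonds have to be made, C2-C8 and C5-H8, and one bond, C8-H8, has to be broken. The partners are `CC/[C:5](N)=[NH+:4]/[CH-:2]O` and ethane, `C[CH3:8]`, and what we are aiming at is `CC[CH:5](N)[NH:4][CH:2](O)[CH2:8]C`.

We read the drawing slowly. In the three-atom unit, C2 carries the hydroxyl group and a formal negative charge. N4 in the middle carries a hydrogen and the formal positive charge. C5 bears the amino group and the ethyl group and is drawn with a double bond to N4. Ethane offers one methyl end, C8, and one of its hydrogens, H8. In the product the former H8 sits on C5 and C8 sits on C2, so ethane has been split across the two ends of the three-atom unit. C5-N4 drops to a single bond in the drawing. If we trace the reacting atoms round, C2, N4, C5, H8 and C8, we get the ring of five atoms that the transition state has.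

Now the questions. Where on the way does the transition state lie? How high is it? Is the hydrogen handed over in the same stage in which the carbon-carbon bond closes, or do we pass through a separate stage? And at the top, which of the two new bonds has come further?

Two conventions, so that we all speak the same language. For the bookkeeping of bonds, the charges are IAO charges and the bond orders are of Wiberg's kind, in the IAO basis. For the energies, unless something else is named, an energy here is an electronic energy at B3LYP-D3(BJ)/def2-SVP in the gas phase, and a barrier is counted from the complex of the two partners.

We start at the reactant end and look at how H8 stands between its two carbons and how wide the gap from C2 to C8 is: at 2% of the stretch of the path in which the bonds change the electronic energy at B3LYP-D3(BJ)/def2-SVP in the gas phase is 13.3 kcal/mol above the complex of the two partners, with C2-C8 at 2.86 Å (bond order 0.03), C5-H8 at 1.99 Å (0.06), C8-H8 at 1.10 Å (0.90).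

Next we look for the top. According to the calculation, the transition state comes at 38% of the stretch of the path in which the bonds change. As for its character, judged by how far the bond changes have come, the transition state is central. On the two new bonds, at the transition state, C5-H8 is further along than C2-C8.

Then the question of stages. Following every changing bond from one end to the other, we find that along the path the bonds change in one stage.

Now we step past the top and look at the same three distances again, with an eye on where H8 has ended up and on what is left to do between C2 and C8: at 51% of the stretch of the path in which the bonds change the electronic energy at B3LYP-D3(BJ)/def2-SVP in the gas phase is 23.1 kcal/mol above the complex of the two partners, with C2-C8 at 2.47 Å (bond order 0.54), C5-H8 at 1.12 Å (0.81), C8-H8 at 1.83 Å (0.13).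

That leaves the height. Along this path the computed structures give a barrier in electronic energy above the complex of the two partners at B3LYP-D3(BJ)/def2-SVP in the gas phase that comes to 32.2 kcal/mol. A single-point energy on the same geometries yields a barrier in electronic energy above the complex of the two partners at ωB97M-V/def2-TZVP//B3LYP-D3(BJ)/def2-SVP in the gas phase that comes to 33.9 kcal/mol.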